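We start with the bonds, and for that we write the step on the board: `F[C:3]F.C[C:8](C)=[CH:1]CC#N>>C[C:8]1(C)[C:3](F)(F)[C@H:1]1CC#N`. C3-C8 and C3-C1 have to form, and C8-C1 drops to a single bond. As drawn, from left to right, this step is an addition of a singlet carbene to an alkene (cyclopropanation). Partner A is `F[C:3]F`, which bears C3, and partner B is `C[C:8](C)=[CH:1]CC#N`, which bears C1 and C8. Both new bonds end on C3, which carries two fluorine atoms. C8 carries two methyl groups, and C1 carries a hydrogen and a methylene group bearing the cyano group.

Some questions, then. How long are the new contacts at the saddle point? With two methyl groups on one alkene carbon and a chain on the other, do the two new bonds look alike there? Which partner hands electrons to which, and what does it cost to bend each one into shape?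

The optimised structure has 2.57 Å for C3-C8 and 1.98 Å for C3-C1 at the transition state. For comparison, the finished ring has a C3-C8 distance of 1.49 Å at the product end of the path and a C3-C1 distance of 1.49 Å. By bond order is meant the Wiberg bond order in the IAO basis, by charge the IAO charge, at B3LYP-D3(BJ)/def2-SVP. How far has each new bond come by then? In the calculation, C3-C8 stands at 29% of its change in bond order at the transition state, and C3-C1 stands at 44% of its change in bond order. The old link between the alkene carbons carries a bond order of 1.45 for C8-C1. Where does this place the saddle point on the path? On average the two forming bonds stand at 36% of their change in bond order, and the transition state is early. Along the path the bonds change in one stage. The structure carries a single imaginary frequency of 327i cm-1.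

Now the electrons. Which way do they go? Partner B has given up 0.20 e of charge at the transition state, and partner A has taken up 0.20 e of charge at the transition state.

Then the cost of bending. Energies are given in enthalpy at ωB97M-V/def2-TZVP//B3LYP-D3(BJ)/def2-SVP in the gas phase, unless something else is named, and a barrier is counted from the complex of the two partners. For the partners, the calculation has it that the electronic distortion energy of partner B at B3LYP-D3(BJ)/def2-SVP in the gas phase, 6.4 kcal/mol, is larger than that of partner A, 1.5 kcal/mol. Set against that cost stands an electronic interaction energy of -10.7 kcal/mol between the two distorted partners at the transition state at B3LYP-D3(BJ)/def2-SVP in the gas phase.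

How high, then, is the climb? The climb comes out as a barrier of 7.6 kcal/mol above the complex of the two partners, in enthalpy at ωB97M-V/def2-TZVP//B3LYP-D3(BJ)/def2-SVP in the gas phase. And where does the step end? The path closes with a -45.4 kcal/mol reaction energy between the minima at the two ends of the path, in enthalpy at ωB97M-V/def2-TZVP//B3LYP-D3(BJ)/def2-SVP in the gas phase.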